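`c1ccc([C:5]([O:1][CH2:7][CH:9]=[CH2:8])=[S:2])cc1>>c1ccc([C:5](=[O:1])[S:2][CH2:8][CH:9]=[CH2:7])cc1`

`FC(F)(F)[C:5]([O:1][CH2:7][CH:9]=[CH2:8])=[S:2]>>FC(F)(F)[C:5](=[O:1])[S:2][CH2:8][CH:9]=[CH2:7]`

As drawn, from left to right, either reaction is a [3,3] rearrangement of an O-allylic thiono compound to the S-allylic thiolo compound, drawn as one step.

What stays the same in the phenyl member and the trifluoromethyl member: an allyl chain on O1, and a thiono carbon, C5. O1 is joined to C5 and to the methylene carbon C7, C7 is joined to C9, and C9 carries a double bond to the terminal carbon C8. C5 also carries a double bond to S2. Both reactions run across the same six atoms: O1, C5, S2, C8, C9 and C7. S2-C8 forms and O1-C7 breaks. Around that, C5-O1 rises to a double bond, S2-C5 drops to a single bond, C7-C9 rises to a double bond and C9-C8 drops to a single bond.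

The one group changed sits on C5: a phenyl ring in the phenyl member, a trifluoromethyl group in the trifluoromethyl member. C5 lies between O1 and S2 and keeps its bonds to both, so the changed group is attached one atom away from the two heteroatoms that gain or lose a bond. Each product has C5 as a carbonyl carbon, double-bonded to O1 and single-bonded to S2. The allyl chain now hangs on S2 through C8, and C7 is the terminal alkene carbon.

The barriers are given in electronic energy, all of them at B3LYP-D3(BJ)/def2-SVP; each structure is the one optimised in the gas phase, with the solvent model added by a single-point calculation; for either member a barrier is the height above the reactant at its lowest located minimum; a gap is called only where it is larger than 1.0 kcal/mol.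

In the gas phase, the phenyl member has a barrier of 28.3 kcal/mol and the trifluoromethyl member one of 24.7 kcal/mol: the two lie 3.6 kcal/mol apart, and the trifluoromethyl member has the lower barrier.

In a conductor-like polarizable continuum model of toluene the calculation gives 27.1 kcal/mol for the phenyl member and 23.4 kcal/mol for the trifluoromethyl member; the gap is 3.7 kcal/mol, and the lower barrier is the trifluoromethyl member's.

Going from the gas phase to the conductor-like model of toluene, the barrier of the phenyl member moves by -1.2 kcal/mol, that of the trifluoromethyl member by -1.3 kcal/mol: the gap (the trifluoromethyl member's barrier less the phenyl member's) goes from -3.6 kcal/mol to -3.7 kcal/mol and so moves by 0.1 kcal/mol.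

Across 155 counted pairs of 135 reactions in this class, a single barrier moves by a median of 0.9 kcal/mol, the gap of a pair by a median of 0.3 kcal/mol, signs left aside; eight of ten gaps stay within 0.7 kcal/mol; the order that is called in the gas phase, in 83 pairs, stands in the conductor-like model of toluene in 76, is turned round in none and is too close to call in 7; the count takes in this pair too.

For a further pair of this class, the gap in the conductor-like model of toluene is usually found within 0.7 kcal/mol of the gap in the gas phase; the barriers themselves move at least twice as far: 0.9 kcal/mol in the median against 0.3 kcal/mol; these numbers leave aside how near the continuum model comes to the truth.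

Here the gap moves by 0.1 kcal/mol, which is within the allowance of 0.7 kcal/mol; the trifluoromethyl member has the lower barrier in the gas phase and in the conductor-like model of toluene alike: the order holds.

How often such an estimate holds was counted on some computed cases of the class; for further cases it may hold less often.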